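In `O=[C:5]([N:1]=[N+:9]=[N-:8])[C:3]1(c2ccc(Cl)cc2)CC1>>[N:8]#[N:9].O=[C:5]=[N:1][C:3]1(c2ccc(Cl)cc2)CC1` one bond has to be made, C3-N1, and two have to be broken, C3-C5 and N1-N9. The step drawn here, read from left to right, is a Curtius rearrangement.

What is the reactant? The reactant `[N-:8]=[N+:9]=[N:1][C:5](=O)[C:3]1(c2ccc(Cl)cc2)CC1` is an acyl azide. Its carbonyl carbon C5 carries a double bond to oxygen and two single bonds, one to C3 and one to N1. The azide chain runs from N1 through N9 to N8. As drawn, N1 is double-bonded to N9 and N9 is double-bonded to N8; N9 bears a formal positive charge and N8 a formal negative charge.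

What sits at the reacting carbon? C3 is a member of a cyclopropane, a three-membered ring completed by two methylene carbons, and it bears no hydrogen. Its four bonds go to those two methylene carbons, to C5, and to a phenyl ring that has a chlorine para to the point of attachment. The three-membered ring and the chlorophenyl group are drawn unchanged on the product side.

What becomes of the two outer nitrogens? The break at N1-N9 releases N9 and N8 as `[N:8]#[N:9]`, dinitrogen. In this molecule N9-N8 rises to a triple bond, and neither atom bears a formal charge.

What is new in the other product? In the isocyanate `O=[C:5]=[N:1][C:3]1(c2ccc(Cl)cc2)CC1`, C3 bears N1 in place of C5, through the new C3-N1 bond. C5-N1 rises to a double bond, and the oxygen stays on C5, which now has two double bonds.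

Counted from the reactant at its lowest located minimum: electronic energies, gas phase, geometries from B3LYP-D3(BJ)/def2-SVP throughout. Between B3LYP/def2-SVP and B3LYP-D3(BJ)/def2-SVP this step's barrier moves by +0.3 kcal/mol: from 37.8 kcal/mol to 38.1 kcal/mol. Among the 203 steps of its class computed alike the median move is +0.3 kcal/mol; between -0.2 kcal/mol and +0.6 kcal/mol lie eight of ten: this step lies inside that span. The class's median move, +0.3 kcal/mol, is small: what counts on a next step of this class computed alike is the allowance: the barrier at B3LYP/def2-SVP with the median added came within 0.5 kcal/mol of the barrier at B3LYP-D3(BJ)/def2-SVP in eight of ten or more of these steps. For this step too the sum came within the allowance: 38.1 kcal/mol, 0.0 kcal/mol from its barrier at B3LYP-D3(BJ)/def2-SVP. B3LYP-D3(BJ)/def2-SVP puts this step's barrier too high: on the same geometries ωB97M-V/def2-TZVP gives 30.5 kcal/mol.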